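In the step `C[C:3](CC1CCCC1)=[O+:8][BH3-:9]>>C[C@@H:3](CC1CCCC1)[O:8][BH2:9]`, what becomes of the bonds H9-C3 and B9-H9, and what stands at the reacting atoms? The step drawn here, read from left to right, is a hydride shift from boron to carbon in the Lewis adduct of a borane and a carbonyl compound.

The bond to be made is H9-C3, and the bond to be broken is B9-H9. The reactant `[BH3-:9][O+:8]=[C:3](C)CC1CCCC1` is the adduct of borane and a ketone, joined through O8 and B9. C3 is the carbonyl carbon. It carries a methyl group, a methylene group that links it to a cyclopentane ring, and O8 by a drawn double bond. C3 bears no hydrogen in this structure. O8 has two neighbours, C3 and B9, and it holds the formal positive charge. B9 has four neighbours, O8 and three hydrogens, and it holds the formal negative charge. One of these three hydrogens is H9. The other two are unlabelled and stay on B9 on both sides of the arrow. The adduct as a whole is neutral. The reacting atoms make up a chain in the drawn reactant: H9 on B9, B9 on O8, O8 on C3. The methyl group, the methylene group and the cyclopentane ring keep all their bonds and hold no labelled atom.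

H9-C3 forms and B9-H9 breaks, and in the same step C3-O8 drops to a single bond. In the product `[BH2:9][O:8][C@@H:3](C)CC1CCCC1`, C3 now bears the former H9 and is a stereocentre with four different substituents, drawn in one configuration, O8 is an alkoxy oxygen between C3 and B9, B9 bears two hydrogens, and both formal charges are gone.

Both barriers count from the reactant at its lowest located minimum, at B3LYP-D3(BJ)/def2-SVP in the gas phase, with geometries and harmonic frequencies of that level; in this class one molecule passes through the saddle point. Zero-point energy is what a molecule's vibrations keep at absolute zero; a barrier takes in its change from starting point to saddle point. In electronic energy 17.5 kcal/mol, with zero-point energy 16.5 kcal/mol: this reaction's correction comes to -1.0 kcal/mol. 177 reactions of the class are counted: their median correction is -0.9 kcal/mol, and four of five run from -1.2 kcal/mol to -0.7 kcal/mol. Among these reactions a correction of -0.9 kcal/mol brought the electronic barrier to the one with zero-point energy, within a margin of 0.3 kcal/mol, in at least four cases in five. For this reaction the median correction gives 16.6 kcal/mol, the computed barrier 16.5 kcal/mol: a gap of 0.1 kcal/mol, inside the margin.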